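The bonds to be made and broken stand in the atom labels of the reaction as drawn: `C[Se@:4]([C@@H:6](C#N)[CH3:8])=[O:1]>>N#C[CH:6]=[CH2:8].C[Se:4][OH:1]`. As drawn, from left to right, this step is a selenoxide syn elimination. One bond forms, H8-O1, and two bonds break, H8-C8 and C6-Se4. Two further bonds change their order: C8-C6 rises to a double bond, and Se4-O1 drops to a single bond.

The single reactant, `[CH3:8][C@H:6](C#N)[Se@@:4](C)=[O:1]`, is drawn with no formal charges. Se4 bears three groups: O1, joined to it by a double bond, a methyl group, and C6. Both Se4 and C6 are drawn with a defined configuration. O1 is bonded to Se4 alone. C6 bears one hydrogen, the cyano group and C8 besides Se4. C8 is a methyl carbon with three hydrogens, and H8 is the one of them that moves. Along the bonds of the reactant, the atoms that take part run as a chain from O1 through Se4, C6 and C8 to H8. The methyl group on Se4 and the cyano group on C6 stand outside this chain, and none of their bonds is among those that change. At the saddle point the reacting atoms form a ring of five atoms.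

One molecule gives two. In `[CH2:8]=[CH:6]C#N` the new double bond joins C6 and C8, C6 keeps the cyano group and C8 now bears two hydrogens. In `C[Se:4][OH:1]` Se4 bears the methyl group and O1, and O1 now bears the former H8.

Electronic energies in the gas phase, barriers from the reactant at its lowest located minimum; both levels on geometries from B3LYP-D3(BJ)/def2-SVP. 24.6 kcal/mol at M06-2X/def2-TZVP, 25.6 kcal/mol at ωB97M-V/def2-TZVP: this step's barrier moves by +1.0 kcal/mol between the two. Eight of ten of the 57 steps of its class computed alike show a move between +0.4 kcal/mol and +1.1 kcal/mol, with a median of +0.8 kcal/mol: this step lies inside that span. In eight of ten or more of these steps the class's median, added to the barrier at M06-2X/def2-TZVP, gave the barrier at ωB97M-V/def2-TZVP to within 0.4 kcal/mol: on a next step of the class computed alike allow for that much. On this step itself 24.6 kcal/mol with the median added gives 25.4 kcal/mol, 0.2 kcal/mol from the 25.6 kcal/mol at ωB97M-V/def2-TZVP: within that allowance; without the median added the miss is 1.0 kcal/mol; this step is one of the 57 steps counted.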